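At the reactant end of the path stand two separate molecules, the diazo ketone `CC(=O)[CH:2]=[N+:7]=[N-:6]` and the enal `C/[CH:8]=[CH:9]/C=O`. In the first, C2 carries an acetyl group and a hydrogen and is drawn with a double bond to N7, which bears the formal positive charge; N7 is drawn with a second double bond to the terminal N6, which bears the formal negative charge. In the second, the double bond C9-C8 links the carbon that carries the methyl group, C8, with the carbon that carries the formyl group, C9.

The product `CC(=O)[C@@H:2]1[N:7]=[N:6][C@@H:8](C)[C@@H:9]1C=O` is a ring of five atoms in which all of these centres are joined. Two bonds form: C2-C9 is a new bond between the two carbons that bear the carbonyl groups, and N6-C8 is a new bond between the terminal nitrogen and the methyl-bearing carbon. C2-N7 drops to a single bond, and C9-C8 drops to a single bond as well. The nitrogen-nitrogen link is drawn double on both sides of the equation. The reacting atoms form a ring of five atoms at the transition state.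

The drawn structures leave several matters open. Where do the two pairs of atoms stand at the start of the stretch in which the bonds change, and what is the energy there? How high is the barrier, and where on the path does its top lie? Does the path run through one stage or through several? How complete are the two new bonds near the product end?

Two conventions are needed for what comes next: bond orders are Wiberg bond orders in the IAO basis, and energies are given in electronic energy at B3LYP-D3(BJ)/def2-SVP in the gas phase, unless something else is named, and a barrier is counted from the complex of the two partners.

The two gaps that the ring closure has to bridge are the thing to look at near the reactant end. 2% into the stretch of the path in which the bonds change, the electronic energy at B3LYP-D3(BJ)/def2-SVP in the gas phase stands at 8.4 kcal/mol above the complex of the two partners; C2-C9 is 2.73 Å long (bond order 0.04), N6-C8 is 2.49 Å long (0.07).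

The next matter is the top of the path. The computed profile has a barrier of 20.5 kcal/mol in electronic energy above the complex of the two partners at B3LYP-D3(BJ)/def2-SVP in the gas phase. On the same geometries the second method yields a barrier of 22.4 kcal/mol in electronic energy above the complex of the two partners at ωB97M-V/def2-TZVP//B3LYP-D3(BJ)/def2-SVP in the gas phase. As to its place, the transition state comes at 47% of the stretch of the path in which the bonds change, and judged by how far the bond changes have come, the transition state is early.

For each new bond the calculation also locates a midpoint of its change. N6-C8 is half changed at 51% of the stretch of the path in which the bonds change. C2-C9 is half changed at 58% of that stretch. Regarding the form of the profile, the path runs in one stage.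

What remains is the product end, where the same two distances and their bond orders are to be read again, along with the energy relative to the starting complex. 96% into the stretch of the path in which the bonds change, the electronic energy at B3LYP-D3(BJ)/def2-SVP in the gas phase stands at 6.0 kcal/mol below the complex of the two partners; C2-C9 is 1.74 Å long (bond order 0.85), N6-C8 is 1.56 Å long (0.92).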